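`COC[C:9](=[CH2:5])[CH2:6][O:8][C:4](SC)=[S:7]>>COC[C:9]([CH2:5][S:7][C:4](SC)=[O:8])=[CH2:6]` is the methoxymethyl member, `CO[C:9](=[CH2:5])[CH2:6][O:8][C:4](SC)=[S:7]>>CO[C:9]([CH2:5][S:7][C:4](SC)=[O:8])=[CH2:6]` the methoxy member. One class holds both reactions shown: taken from left to right as drawn, either one is a [3,3] rearrangement of an O-allylic thiono compound to the S-allylic thiolo compound, drawn as one step.

Same in both members: the six labelled atoms, and the same bonds change between them. The left-hand side is the thiono compound. C4 is double-bonded to S7, single-bonded to O8, and also carries an unlabelled sulfur with a methyl on it. O8 is bound to the methylene C6, C6 is bound to C9, and C9 is double-bonded to the terminal methylene C5. The right-hand side is the thiolo compound, with C6 as the terminal methylene. On that side S7-C5 forms, O8-C6 breaks, C4-O8 rises to a double bond, S7-C4 drops to a single bond, C6-C9 rises to a double bond and C9-C5 drops to a single bond. The one group that changes from member to member stands on C9, on both sides of each reaction. C9 is itself an atom whose bonds change, and it is flanked by C5 and C6. In the methoxymethyl member the group's methylene carbon is the atom bound to C9, with the group's oxygen one atom out. In the methoxy member the group's oxygen is bound straight to C9.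

Both reaction energies are defined alike: the difference between the reactant and the product, each at its lowest located minimum, with the left-hand side subtracted; what is compared throughout is the electronic reaction energy in the gas phase; the same structures, those optimised at B3LYP-D3(BJ)/def2-SVP, are used at both levels; two reaction energies within 1.0 kcal/mol of each other are too close to call; otherwise the more negative one is named as the lower. At B3LYP-D3(BJ)/def2-SVP, -12.9 kcal/mol is computed as the reaction energy of the methoxymethyl member, -18.0 kcal/mol as that of the methoxy member, so that the methoxy member lies 5.1 kcal/mol lower. At B3LYP-D3(BJ)/def2-TZVP the reaction energy of the methoxymethyl member is -16.1 kcal/mol and that of the methoxy member -20.0 kcal/mol; the difference comes to 3.9 kcal/mol, and the lower value belongs to the methoxy member. Subtracting the methoxymethyl member's reaction energy from the methoxy member's gives the energy of a formal exchange: the methoxy member's reaction forwards, the methoxymethyl member's backwards. Putting B3LYP-D3(BJ)/def2-TZVP in place of B3LYP-D3(BJ)/def2-SVP shifts the methoxymethyl member's reaction energy by -3.2 kcal/mol and the methoxy member's by -2.0 kcal/mol; with its sign, the difference is -5.1 kcal/mol before and -3.9 kcal/mol after the change, 1.2 kcal/mol apart. For 143 pairs from 121 reactions of the class, the median shift of a reaction energy is 2.5 kcal/mol in size, the median change of a difference 0.4 kcal/mol; eight in ten differences change by 0.7 kcal/mol or less; for the 64 pairs that can be ranked at B3LYP-D3(BJ)/def2-SVP, the ranking at B3LYP-D3(BJ)/def2-TZVP is the same in 52, reversed in none and too close to call in 12; that count includes this pair. Looking ahead to the next pair of this class, take the difference as it stands at B3LYP-D3(BJ)/def2-SVP and use that value at B3LYP-D3(BJ)/def2-TZVP: eight pairs out of ten stay within 0.7 kcal/mol; the ranking is kept in 52 of 64 ranked pairs; for a single reaction energy the median shift is 2.5 kcal/mol, two times the difference's 0.4 kcal/mol or more; the counts compare one setting with the other and give no verdict on either level. For this pair the rule is off by 1.2 kcal/mol, a miss outside the 0.7 kcal/mol that covers eight pairs in ten; the methoxy member stays the lower member, at B3LYP-D3(BJ)/def2-SVP and at B3LYP-D3(BJ)/def2-TZVP.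

How often such an estimate holds was counted on some computed cases of the class; for further cases it may hold less often.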